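At the reactant end of the path stands `O=[N+]([O-])c1ccc[c:2]([N+:9]#[C-:8])c1`. A benzene ring carries a nitro group, and two ring positions further on sits C2, which holds a two-atom group through its nitrogen, N9. The outer atom of that group, C8, is bonded to N9 alone; as drawn it has a formal negative charge and N9 a formal positive one.

The product is `O=[N+]([O-])c1ccc[c:2]([C:8]#[N:9])c1`. The same two atoms are still joined to each other by a triple bond, but now the carbon is the atom on the ring and the nitrogen is the outer one. The formal charges are gone. The nitro group and the other ring atoms are drawn the same on both sides.

The list of changes is therefore short. C2-C8 forms. C2-N9 breaks. The whole reaction is `O=[N+]([O-])c1ccc[c:2]([N+:9]#[C-:8])c1>>O=[N+]([O-])c1ccc[c:2]([C:8]#[N:9])c1`.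

What remains open? Where do C8 and N9 stand relative to C2 at the start of the stretch in which the bonds change, and what is the energy there? Is there a resting place on the way? Where does the transition state lie, how high is it, and where do the atoms stand at the far end of the stretch?

Two conventions are needed to read the answers. For the bonds, charges are IAO charges and bond orders are Wiberg bond orders in the IAO basis. For the energies, the level is B3LYP-D3(BJ)/def2-SVP in the gas phase and the energies are given in electronic energy, unless something else is named; a barrier is counted from the minimum at the reactant end of the path.

Now to the start of the stretch, with an eye on the distance from C2 to each of the two atoms of the group. In the calculation, 2% into the stretch of the path in which the bonds change, the electronic energy at B3LYP-D3(BJ)/def2-SVP in the gas phase stands at 19.1 kcal/mol above the minimum at the reactant end of the path; C2-C8 is 2.27 Å long (bond order 0.05), C2-N9 is 1.42 Å long (0.97).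

Does the molecule pause anywhere between the two ends? According to the computed profile, the path has a single stage.

Where on this single passage is the top? On the scale of the bond changes, the transition state lies at 62% of the stretch of the path in which the bonds change. Taking the two bond changes as the measure, judged by how far the bond changes have come, the transition state is central.

What do the two contacts of C2 look like at that place? Both atoms of the group are to be looked at again: 62% into the stretch of the path in which the bonds change, the electronic energy at B3LYP-D3(BJ)/def2-SVP in the gas phase stands at 42.4 kcal/mol above the minimum at the reactant end of the path; C2-C8 is 1.64 Å long (bond order 0.68), C2-N9 is 1.77 Å long (0.46).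

How far along does each bond reach the midpoint of its own change? For the new bond, C2-C8 is half changed at 53% of the stretch of the path in which the bonds change. For the old one, C2-N9 is half changed at 57% of that stretch.

How high is the top? The path itself has a barrier of 42.4 kcal/mol in electronic energy above the minimum at the reactant end of the path at B3LYP-D3(BJ)/def2-SVP in the gas phase. A second treatment on the same geometries yields a barrier of 37.3 kcal/mol in electronic energy above the minimum at the reactant end of the path at ωB97M-V/def2-TZVP//B3LYP-D3(BJ)/def2-SVP in the gas phase.

Last comes the far end of the stretch, where the thing to look at is which atom of the group C2 now holds and how distant the other one is: 97% into the stretch of the path in which the bonds change, the electronic energy at B3LYP-D3(BJ)/def2-SVP in the gas phase stands at 22.6 kcal/mol above the minimum at the reactant end of the path; C2-C8 is 1.49 Å long (bond order 0.99), C2-N9 is 2.19 Å long (0.06).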